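The question: how high is the barrier of the step below, and how far does that number differ from level to level on one set of optimised structures?

On the left of `C[CH2:9][OH:5].C[C:4](CC(F)F)=[O:2]>>C[CH:9]=[O:5].C[C@H:4](CC(F)F)[OH:2]`, C9 carries a methyl group, the hydroxyl oxygen O5, H9 and one more hydrogen, with H5 on O5; C4 carries a methyl group, the carbonyl oxygen O2 and a methylene group whose neighbouring carbon bears two fluorines. The step drawn here, read from left to right, is an uncatalysed transfer of two hydrogens from an alcohol to a carbonyl group. Here is where each hydrogen goes: H9-C4 and H5-O2 form, H9-C9 and O5-H5 break, C9-O5 rises to a double bond and C4-O2 drops to a single bond.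

The saddle point and the minima on both sides were optimised at B3LYP-D3(BJ)/def2-SVP, and every other level below is a single point on those structures. How high is the saddle point at the level of the optimisation? The level is B3LYP-D3(BJ)/def2-SVP in the gas phase, the energies are given in electronic energy and a barrier is counted from the separated molecules, unless something else is named. The calculation gives a barrier of 20.9 kcal/mol above the separated molecules, in electronic energy at B3LYP-D3(BJ)/def2-SVP in the gas phase. Beside it stands a reaction energy of 1.0 kcal/mol between the separate, relaxed molecules of the two sides, in electronic energy at B3LYP-D3(BJ)/def2-SVP in the gas phase.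

What do the single points give, one basis set after another? The first of them, on the basis set of the optimisation, yields a barrier of 26.2 kcal/mol above the separated molecules, in electronic energy at B3LYP/def2-SVP//B3LYP-D3(BJ)/def2-SVP in the gas phase. Its companion is a reaction energy of 1.3 kcal/mol between the separate, relaxed molecules of the two sides, in electronic energy at B3LYP/def2-SVP//B3LYP-D3(BJ)/def2-SVP in the gas phase. From B3LYP-D3(BJ)/def2-SVP to B3LYP/def2-SVP//B3LYP-D3(BJ)/def2-SVP the barrier, counted from the separated molecules, rises by 5.3 kcal/mol; both barriers are in electronic energy in the gas phase.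

And with B3LYP/6-31G(d)? This single point comes to a barrier of 29.2 kcal/mol above the separated molecules, in electronic energy at B3LYP/6-31G(d)//B3LYP-D3(BJ)/def2-SVP in the gas phase. The two sides are separated by a reaction energy of 1.9 kcal/mol between the separate, relaxed molecules of the two sides, in electronic energy at B3LYP/6-31G(d)//B3LYP-D3(BJ)/def2-SVP in the gas phase. From B3LYP-D3(BJ)/def2-SVP to B3LYP/6-31G(d)//B3LYP-D3(BJ)/def2-SVP the barrier, counted from the separated molecules, rises by 8.3 kcal/mol; both barriers are in electronic energy in the gas phase.

What does B3LYP-D3(BJ)/def2-TZVP say? Here the step has a barrier of 26.2 kcal/mol above the separated molecules, in electronic energy at B3LYP-D3(BJ)/def2-TZVP//B3LYP-D3(BJ)/def2-SVP in the gas phase. Next to it comes a reaction energy of 1.5 kcal/mol between the separate, relaxed molecules of the two sides, in electronic energy at B3LYP-D3(BJ)/def2-TZVP//B3LYP-D3(BJ)/def2-SVP in the gas phase. From B3LYP-D3(BJ)/def2-SVP to B3LYP-D3(BJ)/def2-TZVP//B3LYP-D3(BJ)/def2-SVP the barrier, counted from the separated molecules, rises by 5.3 kcal/mol; both barriers are in electronic energy in the gas phase.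

Two levels remain, and M06-2X/6-31G(d) is the first. The saddle point stands at a barrier of 27.0 kcal/mol above the separated molecules, in electronic energy at M06-2X/6-31G(d)//B3LYP-D3(BJ)/def2-SVP in the gas phase. For the two sides, the single points give a reaction energy of 1.1 kcal/mol between the separate, relaxed molecules of the two sides, in electronic energy at M06-2X/6-31G(d)//B3LYP-D3(BJ)/def2-SVP in the gas phase. From B3LYP-D3(BJ)/def2-SVP to M06-2X/6-31G(d)//B3LYP-D3(BJ)/def2-SVP the barrier, counted from the separated molecules, rises by 6.1 kcal/mol; both barriers are in electronic energy in the gas phase.

Last, what does M06-2X/def2-TZVP give? The answer for the saddle point is a barrier of 28.7 kcal/mol above the separated molecules, in electronic energy at M06-2X/def2-TZVP//B3LYP-D3(BJ)/def2-SVP in the gas phase. The step as a whole carries a reaction energy of 1.0 kcal/mol between the separate, relaxed molecules of the two sides, in electronic energy at M06-2X/def2-TZVP//B3LYP-D3(BJ)/def2-SVP in the gas phase. From B3LYP-D3(BJ)/def2-SVP to M06-2X/def2-TZVP//B3LYP-D3(BJ)/def2-SVP the barrier, counted from the separated molecules, rises by 7.8 kcal/mol; both barriers are in electronic energy in the gas phase.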